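I have this in front of me: `c1c(cccn1)-c1nc(sc1)N[c:7]1c(cc[c:8]([cH:9]1)C(=O)Nc1cc(-n2cc(C)nc2)cc(c1)C(F)(F)F)CC.[CH3:2]>>s1cc(nc1N[C:7]1=C(C=C[C:8]([C@H:9]1[CH3:2])C(Nc1cc(-n2cnc(C)c2)cc(C(F)(F)F)c1)=O)CC)-c1cccnc1`

The forecaster's first thought was that the methyl radical would turn C9 into a tetrahedral centre. The drawing shows an attack of a small carbon radical at a ring carbon of a six-membered aromatic ring.

I read the drawing myself and commit to it. The substrate has a six-membered ring. C9 carries one hydrogen and lies between C7 and C8. C7 bears an amino nitrogen. C8 bears the carboxamide group. The ethyl group sits on the ring carbon next to C7. C2 is the carbon of the methyl radical. C9-C2 forms, and no bond breaks as drawn. In the product C9 carries C2 and its hydrogen. C8-C9 and C9-C7 drop to single bonds as drawn. The radical is drawn on C8.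

Now the reasoning from the structures. The forecaster reasoned that the ring would pay a price for the addition. It reasoned that the new carbon-carbon bond would repay that price, and it expected a moderately exothermic step with an early transition state. The forecaster argued that the amide on C8 would delocalise the unpaired electron into its carbonyl and lower the barrier slightly. The forecaster judged that the nitrogen on C7 would add little to the spin stabilisation. The two groups flanking C9 should stand in the approach of the methyl radical, but the forecaster reasoned that a perpendicular approach would keep that penalty small. It expected a further free energy cost for bringing two separate species together, and it expected new soft modes to offset part of that cost. The forecaster concluded that an early transition state would leave the forming C9-C2 bond long.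

I turn to the calculation.

Gas-phase free energy (low modes after Grimme, at 298 K and 1 atm) is meant, measured from the separate molecules. Both geometries and energies rest on OrbMol v2 (a neural network potential).

What does the step give back overall? The calculation arrives at a -5.7 kcal/mol reaction energy, between the separated, relaxed molecules of both sides.

How high is the climb? I find a barrier of 16.9 kcal/mol. The blind guess of 18.0 kcal/mol for the barrier ended up 1.1 kcal/mol too high. The barrier rests on a single initial conformer.

What about the ring bonds around C9? I read a C8-C9 distance of 1.39 Å at the start of the path and a C9-C7 distance of 1.39 Å at the start of the path. Beside them I put a C8-C9 distance of 1.41 Å at the saddle and a C9-C7 distance of 1.41 Å at the saddle. Then come a C8-C9 distance of 1.50 Å at the path's end and a C9-C7 distance of 1.50 Å at the path's end.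

And the new bond? The computed structure has a C9-C2 distance of 1.55 Å in the path's last minimum. Beside it I put a C9-C2 distance of 2.21 Å in the transition state. The guess of 2.29 Å for C9-C2 was 0.08 Å too long. The potential imitates ωB97M-V/def2-TZVPD. The energy of the separated reactants was raised by four tenths of a kcal/mol, a correction fitted to DFT on related steps.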